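`CN(C[CH:5](N)[OH:9])[C:2](O)=[O:7]`

Start with the bonds. Two have to be made, C2-H5 and O7-H9, and both are new bonds. Two have to go: C5-H5 breaks and O9-H9 breaks. Alongside these, C5-O9 rises to a double bond and C2-O7 drops to a single bond.

Now look at where these atoms sit in the reactant `CN(C[CH:5](N)[OH:9])[C:2](O)=[O:7]`. C5 carries an amino group, the hydrogen H5 and the hydroxyl group made of O9 and H9. C2 is the carbon of the carbamic acid group at the other side of the methylated nitrogen, and O7 is its doubly bonded oxygen. What does the step do, then? It hands two hydrogens across the molecule, H5 from carbon to carbon and H9 from oxygen to oxygen, and the product is `CN(C[C:5](N)=[O:9])[CH:2](O)[OH:7]`, with an amide group at C5 and two hydroxyl groups on C2. At the saddle point the reacting atoms form a ring of six atoms: C5, H5, C2, O7, H9 and O9.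

You now have two questions. How high is the barrier for passing both hydrogens over? And how far does the number you quote depend on the level you name with it?

An energy needs a convention, and here it is: barriers are counted from the minimum at the reactant end of the path; unless something else is named they are given in electronic energy, in the gas phase, at B3LYP-D3(BJ)/def2-SVP. The saddle point and its neighbouring minima were optimised at that level; the other levels are single points on those structures.

Take the barriers in turn, and you find that with the saddle point and the minima on both sides kept as optimised at B3LYP-D3(BJ)/def2-SVP, the barrier in electronic energy above the minimum at the reactant end of the path in the gas phase comes to 54.9 kcal/mol at B3LYP-D3(BJ)/def2-SVP, 55.9 kcal/mol at B3LYP/def2-SVP and 58.5 kcal/mol at ωB97M-V/def2-TZVP.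

What about the energy of the step as a whole? The geometry's own level yields a reaction energy of 11.5 kcal/mol in electronic energy between the minima at the two ends of the path at B3LYP-D3(BJ)/def2-SVP in the gas phase. Next to it stands a reaction energy of 12.1 kcal/mol in electronic energy between the minima at the two ends of the path at B3LYP/def2-SVP//B3LYP-D3(BJ)/def2-SVP in the gas phase. The third value is a reaction energy of 12.1 kcal/mol in electronic energy between the minima at the two ends of the path at ωB97M-V/def2-TZVP//B3LYP-D3(BJ)/def2-SVP in the gas phase.

Now the shifts in the barrier, in the same order of levels. To begin, set against B3LYP-D3(BJ)/def2-SVP, B3LYP/def2-SVP//B3LYP-D3(BJ)/def2-SVP moves the barrier, counted from the minimum at the reactant end of the path, by 0.9 kcal/mol, which counts as about the same, both in electronic energy in the gas phase. Then, set against B3LYP-D3(BJ)/def2-SVP, ωB97M-V/def2-TZVP//B3LYP-D3(BJ)/def2-SVP raises the barrier, counted from the minimum at the reactant end of the path, by 3.5 kcal/mol, both in electronic energy in the gas phase.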